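I start with what is drawn. The azide `COCN=[N+]=[N-]` meets the alkene `CC(C)=CCC#N`, and the drawn reaction is `COC[N:3]=[N+:4]=[N-:5].C[C:6](C)=[CH:8]CC#N>>COC[N:3]1[N:4]=[N:5][C:6](C)(C)[C@H:8]1CC#N`. Two bonds form: N3-C8 and N5-C6. That closes a ring of five atoms: N3, N4, N5, C6 and C8. C6 carries two methyl groups. C8 carries one hydrogen and the cyanomethyl group, with a methylene between C8 and the cyano group.

Now the one change. The alkene becomes `C[C:6](C)=[CH:8]C(=O)C(F)(F)F`, the trifluoroacetyl member. Its carbonyl carbon sits directly on C8, and a trifluoromethyl group sits on that carbonyl carbon. The azide stays the same. I note that the change sits on an atom that gains a bond.

The forecaster reasoned that the azide would act mainly through its occupied orbital. It reasoned that an alkene with a lowered accepting orbital should react faster. The forecaster expected the cyano group to lower that orbital only weakly across the methylene. It expected the carbonyl on C8 to conjugate with the double bond. It thought the trifluoromethyl group would make that carbonyl an unusually strong acceptor. The forecaster expected the trifluoroacetyl member to have the lower barrier by a clear gap.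

Unless something else is named, barriers are counted from the separated molecules and given in electronic energy, in the gas phase, at ωB97M-V/def2-TZVP//B3LYP-D3(BJ)/def2-SVP. The blind forecast that the trifluoroacetyl member would have the lower barrier does not hold: the barrier in electronic energy above the separated molecules at ωB97M-V/def2-TZVP//B3LYP-D3(BJ)/def2-SVP in the gas phase for the trifluoroacetyl member, 22.0 kcal/mol, is higher than that for the cyanomethyl member, 20.8 kcal/mol. On the size of the gap, the blind forecast of 7.0 kcal/mol for the gap by which the trifluoroacetyl member would lie below the other, both barriers taken in electronic energy above the separated molecules at ωB97M-V/def2-TZVP//B3LYP-D3(BJ)/def2-SVP in the gas phase, came out 8.2 kcal/mol too large. In the calculation, the barrier in electronic energy above the separated molecules at ωB97M-V/def2-TZVP//B3LYP-D3(BJ)/def2-SVP in the gas phase of the trifluoroacetyl member lies 1.2 kcal/mol above that of the cyanomethyl member.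

I take that figure and go to the transition states. The bond orders are of Wiberg's kind, in the IAO basis, at B3LYP-D3(BJ)/def2-SVP. The group stands on C8. My next question is N3-C8. The share of its change in bond order that N3-C8 has made at the transition state of the cyanomethyl member, 31%, and that at the transition state of the trifluoroacetyl member, 33%, are about the same. I move on to N5-C6, the bond at the carbon with the two methyl groups. The share of its change in bond order that N5-C6 has made at the transition state of the cyanomethyl member, 35%, is smaller than that at the transition state of the trifluoroacetyl member, 50%. Now I take both new bonds as a pair: the mean share of their change in bond order that the two forming bonds have made at the transition state of the cyanomethyl member, 33%, is smaller than that at the transition state of the trifluoroacetyl member, 41%. How evenly do they move? The synchronicity at the transition state of the cyanomethyl member, 0.94, is larger than that at the transition state of the trifluoroacetyl member, 0.79. Within the trifluoroacetyl member, at the transition state of the trifluoroacetyl member, N3-C8 is less advanced than N5-C6.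

Where does each transition state stand on the path? The transition state of the cyanomethyl member is early, and the transition state of the trifluoroacetyl member is central. Where does the step end? The reaction energy in electronic energy between the separate, relaxed molecules of the two sides at ωB97M-V/def2-TZVP//B3LYP-D3(BJ)/def2-SVP in the gas phase for the trifluoroacetyl member, -28.2 kcal/mol, is higher than that for the cyanomethyl member, -34.2 kcal/mol. I turn back to the barriers, where the barrier in electronic energy above the separated molecules at B3LYP-D3(BJ)/def2-SVP in the gas phase for the cyanomethyl member, 13.1 kcal/mol, and that for the trifluoroacetyl member, 13.7 kcal/mol, are about the same.

One question remains. Does the share of N5-C6 at the transition state go along with the barrier?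

In this pair the lower barrier in electronic energy above the separated molecules at ωB97M-V/def2-TZVP//B3LYP-D3(BJ)/def2-SVP in the gas phase goes with the smaller share of its change in bond order that N5-C6 has made at the transition state.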